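Which bonds have to be made and broken in `CO[B:3](OC)[CH2:7][CH:2]=[CH2:8].FC(F)[CH:9]=[O:5]>>CO[B:3](OC)[O:5][C@H:9](C(F)F)[CH2:8][CH:2]=[CH2:7]`, and how high is the barrier of this step?

The step drawn here, read from left to right, is an allylboration of an aldehyde.

C8-C9 and B3-O5 have to be made, and C7-B3 has to be broken. Let us take the two molecules in turn. In the boron compound, B3 carries two methoxy groups and an allyl chain, bound through its methylene carbon C7. Along that chain, C7 is joined to C2, and C2 is joined by a double bond to the terminal methylene carbon C8. The partner is an aldehyde: C9 is double-bonded to O5 and bears one hydrogen and a difluoromethyl group. Now look at which atoms become partners. The new bond C8-C9 joins the terminal carbon of the allyl chain to the carbonyl carbon, and the new bond B3-O5 joins boron to the carbonyl oxygen. O5-C9 drops to a single bond, C8-C2 drops to a single bond, and C2-C7 rises to a double bond. At the saddle point the reacting atoms B3, C7, C2, C8, C9 and O5 form a ring of six atoms, in a boat shape. In the product, B3 bears three oxygen atoms, C9 is a stereocentre bearing O5, C8, a hydrogen and the difluoromethyl group, and C7 is a terminal methylene end.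

In this class two molecules meet at the saddle point; its barriers here are measured from the separated molecules, at B3LYP-D3(BJ)/def2-SVP, on that level's own geometries and harmonic frequencies, each gas ideal at 1 atm, 298.15 K. To reach a free energy of activation the electronic barrier is corrected for zero-point energy, for thermal enthalpy and, through minus the temperature times its change, for entropy. The electronic barrier of this step, 2.3 kcal/mol, becomes 19.3 kcal/mol in free energy: the correction amounts to +17.0 kcal/mol. By itself the entropy term is +16.6 kcal/mol: two molecules that moved freely are one unit at the saddle point, and that motion is now vibration. 56 steps of the class are counted: their median correction is +17.2 kcal/mol, and four of five run from +16.3 kcal/mol to +18.2 kcal/mol; this step's correction lies inside that range. Adding 17.2 kcal/mol to the electronic barrier of each of these steps gave the one in free energy to within 1.0 kcal/mol in at least four cases in five: the margin to keep. Here: 2.3 kcal/mol plus 17.2 kcal/mol makes 19.5 kcal/mol, against 19.3 kcal/mol computed: 0.2 kcal/mol apart, inside the margin.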